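What do the two sides of this step look like, atom by atom?

Start with the drawing: `CO[C:9]1=[C:5](C)[O:7][C:10](=[O:4])[C:6]1=[O:2]>>CO[C:9]([C:5](C)=[O:7])=[C:6]=[O:2].[C-:10]#[O+:4]`.

The step drawn here, read from left to right, is a loss of carbon monoxide from a furan-2,3-dione to an alpha-oxoketene.

The reactant is one five-membered ring of four carbons and one oxygen. C10 carries the carbonyl oxygen O4, and its two ring neighbours are O7 and C6. O7 is the ring oxygen, and its other neighbour is C5. C5 bears a methyl group and is drawn with a double bond to C9, which bears the methoxy group. C6 is a ketone carbon with its oxygen O2, and it links C10 to C9.

Two molecules stand on the right. One is carbon monoxide, made of C10 and O4, with a formal negative charge on carbon and a formal positive charge on oxygen. The other is an open chain in which C9 bears the methoxy group and an acetyl group, whose carbonyl is C5 with O7. C9 is also double-bonded to C6, which is double-bonded to O2, and this is the ketene unit.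

Two bonds break, O7-C10 and C10-C6, and no pair of atoms that stood apart on the left is bonded on the right. O7-C5 rises to a double bond, and so does C6-C9. C9-C5 drops to a single bond, and C10-O4 rises to a triple bond.

The energies are electronic, in the gas phase; by reaction energy is meant the difference between the separate, relaxed molecules of the two sides; the geometries come from B3LYP-D3(BJ)/def2-SVP and stay the same at both levels.

This step's reaction energy reads 29.2 kcal/mol at B3LYP-D3(BJ)/def2-SVP and 21.3 kcal/mol at ωB97M-V/def2-TZVP: a shift of -7.9 kcal/mol.

Within the class, over 350 counted steps, the same change of level shifts the reaction energy by -8.0 kcal/mol in the median, by -8.7 kcal/mol to -6.3 kcal/mol in eight of ten; among those counted, this step lies inside that span.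

On a further step of the class, its reaction energy at B3LYP-D3(BJ)/def2-SVP less 8.0 kcal/mol stands for the one at ωB97M-V/def2-TZVP, with a margin of 1.7 kcal/mol (how far the span above reaches from its median); the margin is on the shift between the two levels alone, not on how accurate either level is.

This step by the rule: 29.2 kcal/mol less 8.0 kcal/mol comes to 21.2 kcal/mol; at ωB97M-V/def2-TZVP the calculation gives 21.3 kcal/mol; the difference, 0.1 kcal/mol, is inside the margin.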